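`c1cc(/[CH:9]=[CH:2]/[CH2:8][O:7][CH:5]=[CH2:1])co1`

Six atoms make up the ring in which the bonds change: C1, C5, O7, C8, C2 and C9, and at the transition state this ring has the shape of a chair. The reactant, `c1cc(/[CH:9]=[CH:2]/[CH2:8][O:7][CH:5]=[CH2:1])co1`, is an open-chain ether with O7 as its linking atom. On one side, O7 is bonded to C5, a carbon that carries one hydrogen and is double-bonded to the methylene end C1. On the other side, O7 is bonded to the methylene carbon C8, which is joined to C2. C2 and C9 are linked by a double bond, drawn trans, and each of them carries one hydrogen. C9 also bears a furan ring, a five-membered ring of four carbons and one oxygen, attached through a ring carbon that has no bond to the ring oxygen. No atom of the furan ring belongs to the ring of reacting atoms. In the rearrangement, C1-C9 forms between the methylene end of the vinyl part and the carbon bearing the furan ring, while O7-C8 breaks. In the same step, C5-O7 rises to a double bond, C8-C2 rises to a double bond, C1-C5 drops to a single bond and C2-C9 drops to a single bond. The product, `c1cc([C@H:9]([CH2:1][CH:5]=[O:7])[CH:2]=[CH2:8])co1`, is an open-chain aldehyde. O7 is now the carbonyl oxygen on C5, which keeps its hydrogen and is bonded to the methylene carbon C1. C9 is a stereocentre with four different groups: its hydrogen, the furan ring on the same ring carbon as in the reactant, the methylene carbon C1, and C2. C2 and C8 now make up a vinyl group, with C8 as its methylene end.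

A card of this reaction's class is counted over 55 reactions that we have computed ourselves, each with a path that joins its two ends; each is, as drawn, a Claisen-type [3,3]-sigmatropic rearrangement of an allyl vinyl or allyl aryl ether, sulfide or amine; all of them are computed here along the path that passes through a chair-shaped saddle point, start from a 6-substituted allyl vinyl ether, and vary in the (E) group on the end carbon of the allyl part. Energies are electronic energies at ωB97M-V/def2-TZVP//B3LYP-D3(BJ)/def2-SVP in the gas phase; a barrier counts from the minimum at the reactant end of the path. Eight of ten barriers of the card lie between 31.0 kcal/mol and 32.4 kcal/mol; the median is 31.7 kcal/mol. With each member left out in turn, the median of the others misses its barrier by 0.4 kcal/mol on the mean and comes within two kcal/mol for 100% of them. Made without this reaction, the estimate is 31.7 kcal/mol. Computed for this reaction itself, the barrier is 32.3 kcal/mol. That lies at the upper edge of the span of the card's middle eight tenths. The estimate is 0.6 kcal/mol too low; this miss is about as large as the card's mean error, 0.4 kcal/mol. At the saddle point, for C1-C9 eight of ten of the card's reactions have 2.33 Å to 2.39 Å, the card estimates 2.37 Å, and the calculation gives 2.39 Å; for O7-C8 eight of ten of the card's reactions have 1.92 Å to 2.02 Å, the card estimates 1.97 Å, and the calculation gives 2.01 Å. The saddle point is central, judged by how far the bond changes have come.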